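`Cc1cc(C2CC2)c[n:5]c1.C[C:3](=[O:7])[O:9][OH:8]`

The bonds N5-O8, H8-O7, O8-H8 and O8-O9 have to be made or broken in `Cc1cc(C2CC2)c[n:5]c1.C[C:3](=[O:7])[O:9][OH:8]>>Cc1cc(C2CC2)c[n+:5]([O-:8])c1.C[C:3]([OH:7])=[O:9]`. The step drawn here, read from left to right, is an oxidation of a pyridine at nitrogen to its N-oxide by a peracid. The pyridine, `Cc1c[n:5]cc(C2CC2)c1`, is a six-membered ring of five carbons and the nitrogen N5. The two ring carbons bonded to N5 carry one hydrogen each, and the methyl group and the cyclopropyl group stand on the next ring carbons, one on each side of N5. The peracid, `C[C:3](=[O:7])[O:9][OH:8]`, is peracetic acid: C3 bears a methyl group, a double bond to O7 and a single bond to O9, and the chain continues from O9 through O8 to H8. N5-O8 forms and O8-O9 breaks: O8 passes from O9 to N5. O8-H8 breaks and H8-O7 forms: H8 passes from O8 to O7. C3-O7 drops to a single bond and O9-C3 rises to a double bond. In `Cc1cc(C2CC2)c[n+:5]([O-:8])c1`, N5 has three neighbours, two ring carbons and O8, and bears a formal positive charge; O8 is bonded to N5 alone and bears a formal negative charge. In the second product, acetic acid `C[C:3](=[O:9])[OH:7]`, O7 carries the former H8 and O9 is the carbonyl oxygen. The geometries are those optimised in the gas phase, and a solvent model enters by single-point energies on them; the level is B3LYP-D3(BJ)/def2-SVP throughout, and the kind of energy is electronic; the zero of every barrier is the separated molecules. In a conductor-like polarizable continuum model of acetonitrile this step's barrier is 6.8 kcal/mol; in the SMD (solvation model based on density) continuum model of acetonitrile it is 8.2 kcal/mol: a change of +1.4 kcal/mol. Taking the 56 counted steps of the class together, a median shift of +1.4 kcal/mol is found, and a span of +0.9 kcal/mol to +1.7 kcal/mol for eight of ten; this step does not belong to those counted and lies within that span. When a further step of the class is taken up, add 1.4 kcal/mol to its barrier in the conductor-like model of acetonitrile to estimate the one in the SMD model of acetonitrile, the margin being 0.5 kcal/mol (so far does the span reach from its median); the margin tells how well the one model's barrier can stand in for the other's, nothing on either model's accuracy. Put to this step, the rule gives 6.8 kcal/mol plus 1.4 kcal/mol, or 8.2 kcal/mol: to the tenth the barrier computed in the SMD model of acetonitrile; the barrier in the conductor-like model of acetonitrile, left as it is, lies 1.4 kcal/mol from the value computed in the SMD model of acetonitrile.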